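The bonds to be made in `CC[C:5]#[N+:1][S-:2].CN(C)C(=O)[C:4]#[N:9]>>CC[c:5]1[n:1][s:2][c:4](C(=O)N(C)C)[n:9]1` are C5-N9 and S2-C4, and no bond breaks outright. The step drawn here, read from left to right, is a 1,3-dipolar cycloaddition of a nitrile sulfide to a cyano group.

In the left partner, C5 bears the ethyl group and is joined by a triple bond to N1; N1 carries a formal positive charge, and S2, bonded to N1, carries a formal negative charge. In the right partner, C4 bears the dimethylamide group through its carbonyl carbon and is joined by a triple bond to N9, which has no other neighbour. Each partner thus offers two ends: C5 and S2 in the left one, C4 and N9 in the right one. The new bonds pair C5 with N9 and S2 with C4, so carbon meets nitrogen at one side and sulfur meets carbon at the other.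

The product is a five-membered ring that carries an ethyl group and a dimethylamide group. Its ring atoms run C5, N1, S2, C4, N9 and back to C5. S2 sits between N1 and C4, and C5 sits between N1 and N9. The formal charges of N1 and S2 are gone in the drawn ring. C5-N1 and N9-C4, drawn triple in the partners, stay inside the ring.

Three things are open for the path: how high the barrier stands, where the transition state lies, and whether it is early or late. What follows is electronic energy at B3LYP-D3(BJ)/def2-SVP in the gas phase, with each barrier counted from the complex of the two partners, wherever nothing else is named. The bond orders are of Wiberg's kind, in the IAO basis.

The distances to look at along the path are C5-N9 and S2-C4. The point at 25% of the stretch of the path in which the bonds change has an electronic energy at B3LYP-D3(BJ)/def2-SVP in the gas phase of 10.3 kcal/mol above the complex of the two partners, with 2.14 Å for C5-N9 (bond order 0.22), 2.67 Å for S2-C4 (0.20).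

How high does the transition state stand? The climb comes out as a barrier of 10.8 kcal/mol above the complex of the two partners, in electronic energy at B3LYP-D3(BJ)/def2-SVP in the gas phase. Beside it stands a barrier of 13.2 kcal/mol above the complex of the two partners, in electronic energy at ωB97M-V/def2-TZVP//B3LYP-D3(BJ)/def2-SVP in the gas phase. The path runs in one stage.

Where does the transition state lie? 32% of the stretch of the path in which the bonds change lies before the transition state.

Is the transition state early or late? Early or late is judged here by the bond orders: on average the two forming bonds have come 23% of their way at the transition state (early under 40%, late over 60%), which makes it early; the place on the way, in per cent of the stretch, is a second measure.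

C5-N9 and S2-C4 are again the bonds to look at. The point at 74% of the stretch of the path in which the bonds change has an electronic energy at B3LYP-D3(BJ)/def2-SVP in the gas phase of 17.0 kcal/mol below the complex of the two partners, with 1.46 Å for C5-N9 (bond order 1.04), 2.19 Å for S2-C4 (0.79). The path goes on beyond the point at 74% of that stretch: the energy there is still 27.4 kcal/mol above the minimum at the product end of the path. The calculation gives a -44.4 kcal/mol reaction energy between the minima at the two ends of the path, in electronic energy at B3LYP-D3(BJ)/def2-SVP in the gas phase.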